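The forecaster saw the structures of the step `C[C@@H]1CC(C)(C)[N:2](CCC[CH2:7][Br:5])[C@H](CCc2ccccc2)O1>>C[C@@H]1CC(C)(C)[N+:2]2(CCC[CH2:7]2)[C@H](CCc2ccccc2)O1.[Br-:5]` and the two bonds that change there, and it saw no number of the calculation. In kind, the step is a ring closure in which an amine displaces bromide from its own chain. The reactant holds a six-membered ring with one oxygen in it, and the product holds a second ring, a five-membered one. The nitrogen N2 bears a four-carbon chain, and the terminal carbon of that chain, C7, carries Br5. N2-C7 forms and C7-Br5 breaks, which leaves a formal positive charge on N2 and Br5 as a bromide anion.

The forecaster reasoned that separating the charges would be the main cost of the step. It reasoned that bromide would lower the barrier as a good leaving group. The tether should hold the attack short of a straight line, and that should add to the cost. The forecaster judged N2 a poor nucleophile because quaternizing it beside two substituted carbons would be costly. The forecaster thought that the ring oxygen would weaken the lone pair of N2 as well, and that these effects would raise the barrier. Polarized hydrogens nearby might support the departing bromide, and the forecaster reasoned that the alkyl framework would help to carry the charge. The forecaster pictured a transition state with the carbon-bromine bond substantially stretched. The forming bond between N2 and C7 was expected to stay somewhat long, because the groups around N2 should hold C7 off.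

The height of the step comes next. OrbMol v2, a neural network potential, gave the geometries and energies. The measure is electronic energy in the gas phase, the zero the minimum at the reactant end of the path, where nothing else is named. The calculation assigns this step a barrier of 26.7 kcal/mol. The blind forecast of 26.0 kcal/mol for the barrier came out 0.7 kcal/mol too low. The step also has a reaction energy of 4.5 kcal/mol, between the minima at the two ends of the path, where the products lie together as an ion pair. Only one starting conformer was followed.

Now the two changing bonds. Bond orders are Wiberg's, from GFN2-xTB. The saddle point shows a bond order of 0.35 for N2-C7 at the transition state and a bond order of 0.52 for C7-Br5. In the reactant the optimised structure has C7-Br5 measuring 1.95 Å at the reactant end of the path. At the saddle point the same bond appears with C7-Br5 measuring 2.55 Å at the transition state. The forecast of 2.55 Å for C7-Br5 came out right to the printed digit. For the forming bond, the product has N2-C7 measuring 1.53 Å at the product end of the path. The transition state then has N2-C7 measuring 2.02 Å at the transition state. The forecast of 2.08 Å for N2-C7 came out 0.06 Å too long. The potential was trained to reproduce ωB97M-V/def2-TZVPD results. The reaction energy is uphill only because nothing solvates the ions in the gas phase: in a polar solvent such a ring closure runs downhill, to the ammonium salt.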